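Before any energy is quoted, what do the drawn structures say? The two reactants are the same molecule, `O=C=CF`, written twice with different labels: `O=[C:9]=[CH:5]F` and `FC=[C:4]=[O:8]`. In one copy the reacting atoms are C9, the central carbon that carries a double-bonded oxygen, and C5, the end carbon that bears a fluorine and a hydrogen. In the other copy the reacting atoms are C4, again the central carbon, and its oxygen O8; the fluorinated carbon of this copy stays outside the ring as a double bond on C4. The product `O=[C:9]1[C@@H:5](F)/[C:4](=C\F)[O:8]1` is a four-membered ring made of C9, C5, C4 and O8. Two bonds form: C5-C4 is a new bond, and C9-O8 is a new bond. C5-C9 drops to a single bond, and C4-O8 drops to a single bond.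

What has to be fixed before a barrier means anything? The convention: what follows is electronic energy at B3LYP-D3(BJ)/def2-SVP in the gas phase wherever nothing else is named, with each barrier counted from the separated molecules. All stationary points, the saddle point and the minima on both sides, were optimised at that level, and every other level named below is a single point on those structures.

How high is the saddle point at the geometry's own level? The answer is a barrier of 5.6 kcal/mol in electronic energy above the separated molecules at B3LYP-D3(BJ)/def2-SVP in the gas phase. And what does ring closure return? The same level gives a reaction energy of -49.2 kcal/mol in electronic energy between the separate, relaxed molecules of the two sides at B3LYP-D3(BJ)/def2-SVP in the gas phase.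

A sceptic now asks what remains of these numbers elsewhere. Which change comes to mind from the names alone? Keep the name and exchange the basis set. That single point yields a barrier of 7.5 kcal/mol in electronic energy above the separated molecules at B3LYP-D3(BJ)/def2-TZVP//B3LYP-D3(BJ)/def2-SVP in the gas phase, and going from B3LYP-D3(BJ)/def2-SVP to B3LYP-D3(BJ)/def2-TZVP//B3LYP-D3(BJ)/def2-SVP, in electronic energy in the gas phase, raises the barrier, counted from the separated molecules, by 2.0 kcal/mol. For the ring closure it has a reaction energy of -43.0 kcal/mol in electronic energy between the separate, relaxed molecules of the two sides at B3LYP-D3(BJ)/def2-TZVP//B3LYP-D3(BJ)/def2-SVP in the gas phase.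

What of the second family of names, taken basis set by basis set? Its opening entry is a barrier of 5.3 kcal/mol in electronic energy above the separated molecules at M06-2X/6-31G(d)//B3LYP-D3(BJ)/def2-SVP in the gas phase. Against the geometry's own level, going from B3LYP-D3(BJ)/def2-SVP to M06-2X/6-31G(d)//B3LYP-D3(BJ)/def2-SVP, in electronic energy in the gas phase, moves the barrier, counted from the separated molecules, by 0.2 kcal/mol, which counts as about the same. Beside it stands a reaction energy of -54.9 kcal/mol in electronic energy between the separate, relaxed molecules of the two sides at M06-2X/6-31G(d)//B3LYP-D3(BJ)/def2-SVP in the gas phase. Next in this family comes a barrier of 7.9 kcal/mol in electronic energy above the separated molecules at M06-2X/6-311+G(d,p)//B3LYP-D3(BJ)/def2-SVP in the gas phase; here going from B3LYP-D3(BJ)/def2-SVP to M06-2X/6-311+G(d,p)//B3LYP-D3(BJ)/def2-SVP, in electronic energy in the gas phase, raises the barrier, counted from the separated molecules, by 2.3 kcal/mol. The family closes with a barrier of 8.0 kcal/mol in electronic energy above the separated molecules at M06-2X/def2-TZVP//B3LYP-D3(BJ)/def2-SVP in the gas phase, and going from B3LYP-D3(BJ)/def2-SVP to M06-2X/def2-TZVP//B3LYP-D3(BJ)/def2-SVP, in electronic energy in the gas phase, raises the barrier, counted from the separated molecules, by 2.5 kcal/mol.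

One name is left to question. It returns a barrier of 9.7 kcal/mol in electronic energy above the separated molecules at ωB97X-D/def2-TZVP//B3LYP-D3(BJ)/def2-SVP in the gas phase. Measured against the starting level, going from B3LYP-D3(BJ)/def2-SVP to ωB97X-D/def2-TZVP//B3LYP-D3(BJ)/def2-SVP, in electronic energy in the gas phase, raises the barrier, counted from the separated molecules, by 4.1 kcal/mol. Outside that comparison, ωB97M-V/def2-TZVP, which benchmarks usually find more accurate, gives this step a reaction energy of -49.4 kcal/mol on the same geometries.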